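`CS(=O)(=O)[C:6]([CH:5]=[CH2:4])=[CH2:8].COC(=O)C[CH:3]=[O:7]`

The bonds to make are C8-C3 and C4-O7, in this drawing: `CS(=O)(=O)[C:6]([CH:5]=[CH2:4])=[CH2:8].COC(=O)C[CH:3]=[O:7]>>COC(=O)C[C@@H:3]1[CH2:8][C:6](S(C)(=O)=O)=[CH:5][CH2:4][O:7]1`. In the diene `[CH2:4]=[CH:5][C:6](=[CH2:8])S(C)(=O)=O`, C8 and C4 are the two methylene ends, and the methylsulfonyl group stands on C6. In `COC(=O)C[CH:3]=[O:7]`, the aldehyde carbon C3 and its oxygen O7 are the atoms that join those ends, and the ester group stays out on the side chain. C3-O7, C8-C6 and C5-C4 each drop to a single bond, and C6-C5 rises to a double bond. The result is `COC(=O)C[C@@H:3]1[CH2:8][C:6](S(C)(=O)=O)=[CH:5][CH2:4][O:7]1`, a six-membered ring containing O7. The step drawn here, read from left to right, is a hetero-Diels-Alder reaction of a diene with a heterodienophile. The calculation has an endo transition state whose reacting atoms form a ring of six.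

Anyone planning this step wants one figure: how high is the barrier? Yet one saddle point can be quoted in several ways, so which figure is meant, and how far apart do the figures lie?

The setting, unless another is named: electronic energy, ωB97M-V/def2-TZVP//B3LYP-D3(BJ)/def2-SVP, the gas phase, with a barrier measured from the separated molecules. In the calculation the step has a barrier that comes to 19.9 kcal/mol in electronic energy above the separated molecules at ωB97M-V/def2-TZVP//B3LYP-D3(BJ)/def2-SVP in the gas phase. That is the starting line, and a first correction comes next. Going from electronic energy to electronic energy with zero-point energy at B3LYP-D3(BJ)/def2-SVP in the gas phase raises the barrier, counted from the separated molecules, by 2.2 kcal/mol. With it, the step shows a barrier that comes to 22.1 kcal/mol in electronic energy with zero-point energy above the separated molecules at ωB97M-V/def2-TZVP//B3LYP-D3(BJ)/def2-SVP in the gas phase. Another correction comes next. Going from electronic energy to enthalpy at B3LYP-D3(BJ)/def2-SVP in the gas phase raises the barrier, counted from the separated molecules, by 1.1 kcal/mol. Quoted that way, the step has a barrier that comes to 21.0 kcal/mol in enthalpy above the separated molecules at ωB97M-V/def2-TZVP//B3LYP-D3(BJ)/def2-SVP in the gas phase.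

Then comes the next correction. Going from electronic energy to free energy (harmonic, 1 atm) at B3LYP-D3(BJ)/def2-SVP in the gas phase raises the barrier, counted from the separated molecules, by 16.7 kcal/mol. The step now carries a barrier that comes to 36.6 kcal/mol in free energy (harmonic, 1 atm) above the separated molecules at ωB97M-V/def2-TZVP//B3LYP-D3(BJ)/def2-SVP in the gas phase.

The soft vibrations can be handled another way. The treatment of low modes after Grimme gives each vibration an entropy between that of a harmonic oscillator and that of a free rotor, closer to the rotor the softer the vibration, while zero-point energy and enthalpy stay harmonic. Going from electronic energy to free energy (low modes after Grimme, 1 atm) at B3LYP-D3(BJ)/def2-SVP in the gas phase raises the barrier, counted from the separated molecules, by 17.2 kcal/mol. This treatment gives a barrier that comes to 37.1 kcal/mol in free energy (low modes after Grimme, 1 atm) above the separated molecules at ωB97M-V/def2-TZVP//B3LYP-D3(BJ)/def2-SVP in the gas phase.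

The standard state is the last choice to look at. The harmonic treatment then gives a barrier that comes to 34.7 kcal/mol in free energy (harmonic, 1 M) above the separated molecules at ωB97M-V/def2-TZVP//B3LYP-D3(BJ)/def2-SVP in the gas phase. The Grimme treatment gives a barrier that comes to 35.2 kcal/mol in free energy (low modes after Grimme, 1 M) above the separated molecules at ωB97M-V/def2-TZVP//B3LYP-D3(BJ)/def2-SVP in the gas phase.

Where does the step lead? The path has a reaction energy of -23.3 kcal/mol in electronic energy between the minima at the two ends of the path at ωB97M-V/def2-TZVP//B3LYP-D3(BJ)/def2-SVP in the gas phase. The geometry method gives a reaction energy of -19.8 kcal/mol in electronic energy between the minima at the two ends of the path at B3LYP-D3(BJ)/def2-SVP in the gas phase.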